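Look at what you can read off `CC(C)[C:3](C)=[C:5]=O.COC[CH:4]=[O:8]>>COC[C@@H:4]1[C@:3](C)(C(C)C)[C:5](=O)[O:8]1`: C3 carries a methyl group and an isopropyl group, and C4 carries one hydrogen and a methoxymethyl group. The step drawn here, read from left to right, is a [2+2] cycloaddition of a ketene with a carbonyl compound to a beta-lactone. Which molecule is which on the left? The ketene is `C[C:3](=[C:5]=O)C(C)C`, with C3 double-bonded to C5 and C5 double-bonded to its oxygen. The carbonyl compound is `COC[CH:4]=[O:8]`, an aldehyde with C4 double-bonded to O8. And on the right? You have one molecule, `COC[C@H:4]1[O:8][C:5](=O)[C@@:3]1(C)C(C)C`, with a four-membered ring and a carbonyl oxygen outside that ring. What is new in it? C3-C4 forms, and C5-O8 forms, and those are the two new bonds. What is gone? No bond breaks outright as drawn; C3-C5 drops to a single bond, and C4-O8 drops to a single bond. What do you now find at the reacting atoms? C3 has four carbon neighbours: the methyl carbon, the isopropyl carbon, C4 and C5. C4 has C3, O8, its hydrogen and the methoxymethyl group around it. Both C3 and C4 are drawn as stereocentres, each with a defined configuration. The energies are electronic, in the gas phase; one set of geometries, optimised at B3LYP-D3(BJ)/def2-SVP, serves both levels; by reaction energy is meant the difference between the separate, relaxed molecules of the two sides. For this step the calculation gives a reaction energy of -36.8 kcal/mol at B3LYP-D3(BJ)/def2-SVP and of -29.3 kcal/mol at B3LYP-D3(BJ)/def2-TZVP; that is a shift of +7.5 kcal/mol. Within the class, over 383 counted steps, the shift has its median at +6.3 kcal/mol; +5.4 kcal/mol to +7.4 kcal/mol holds eight of ten; this step is among those counted and lies over that span. Given a further step of the class, add 6.3 kcal/mol to its reaction energy at B3LYP-D3(BJ)/def2-SVP to estimate the one at B3LYP-D3(BJ)/def2-TZVP, usually to within 1.1 kcal/mol (how far that span reaches from its median); such a margin covers the move from one level to the other and says nothing of the error left at the second. For this step the rule yields -36.8 kcal/mol plus 6.3 kcal/mol, that is -30.5 kcal/mol, against -29.3 kcal/mol at B3LYP-D3(BJ)/def2-TZVP, a gap of 1.2 kcal/mol, outside the margin.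

How often such an estimate holds was counted on some computed cases of the class; for further cases it may hold less often.

This step's reaction energy is better taken from ωB97M-V/def2-TZVP, which on the same geometries gives -37.2 kcal/mol.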